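`C[Si:1](C)(C)[C@H:5]1[CH:4]=[CH:2][CH:6]=[C:8]1[N+](=O)[O-]>>C[Si:1](C)(C)[C@@H:4]1[CH:5]=[C:8]([N+](=O)[O-])[CH:6]=[CH:2]1`

`C[Si:1](C)(C)[C@H:5]1[CH:4]=[CH:2][CH:6]=[C:8]1c1ccco1>>C[Si:1](C)(C)[C@@H:4]1[CH:5]=[C:8](c2ccco2)[CH:6]=[CH:2]1`

The two reactions shown share their class: either one, taken from left to right as drawn, is a [1,5]-sigmatropic shift of a silyl group around a cyclopentadiene ring.

Common to the nitro member and the 2-furyl member: a five-membered carbon ring, C5, C4, C2, C6 and C8, with a trimethylsilyl group attached through Si1 and one substituent on C8. Each reaction has one molecule on each side, and the two molecules are isomers. On the left-hand side Si1 is bonded to C5; on the right-hand side it is bonded to C4. Si1-C4 forms and Si1-C5 breaks. In the ring, C5-C8 rises to a double bond, C2-C6 rises to a double bond, C4-C2 drops to a single bond and C6-C8 drops to a single bond. The one group changed from member to member is the substituent on C8: a nitro group, attached through its nitrogen, in the nitro member, and a 2-furyl group, attached through the furan carbon next to the ring oxygen, in the 2-furyl member. It stands on C8 on both sides. C8 is an atom of two ring bonds that change, C5-C8 and C6-C8. Relative to the silicon bonds, C8 is next to C5, and C5 stands between C8 and C4.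

Lower means more negative or less positive, and a lower member is named only where the two differ by more than 1.0 kcal/mol; only the level changes; the reaction energies stay electronic and in the gas phase; reactants and products keep the structures optimised at B3LYP-D3(BJ)/def2-SVP, at whichever level their energy is computed; a reaction energy is, for both members, the difference between the reactant and the product, each at its lowest located minimum, left-hand side subtracted from right-hand side.

At B3LYP/def2-SVP, 1.3 kcal/mol is computed as the reaction energy of the nitro member, -0.4 kcal/mol as that of the 2-furyl member; the two differ by 1.7 kcal/mol, with the 2-furyl member the lower.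

Taken at B3LYP-D3(BJ)/def2-SVP, the reaction energy is 2.3 kcal/mol in the nitro member's case and 1.9 kcal/mol in the 2-furyl member's, 0.4 kcal/mol from each other: no lower member is named.

The difference, the 2-furyl member's reaction energy less the nitro member's, is what a formal exchange would cost or give: the 2-furyl member's reaction forwards together with the nitro member's backwards.

On going from B3LYP/def2-SVP to B3LYP-D3(BJ)/def2-SVP the reaction energy of the nitro member shifts by +1.0 kcal/mol, the one of the 2-furyl member by +2.3 kcal/mol; the difference was -1.7 kcal/mol and becomes -0.4 kcal/mol: a change of 1.3 kcal/mol.

Within the class (132 counted pairs from 107 reactions), this change of level shifts a reaction energy by 1.1 kcal/mol and the difference within a pair by 0.5 kcal/mol, median sizes; in eight pairs out of ten the difference changes by at most 0.9 kcal/mol; a lower member is named at B3LYP/def2-SVP in 94 pairs; at B3LYP-D3(BJ)/def2-SVP that member stays lower in 90, gives way in none, and the call is too close in 4; this pair was itself counted.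

If a further pair from the class is to be judged, take the difference as it stands at B3LYP/def2-SVP and use that value at B3LYP-D3(BJ)/def2-SVP: eight pairs out of ten stay within 0.9 kcal/mol; in 90 of the 94 ranked pairs the lower member stays the same; single reaction energies are shifted at least twice as much, 1.1 kcal/mol against 0.5 kcal/mol in the median; whether either level is right in itself, these counts do not say.

This pair's own difference changes by 1.3 kcal/mol between the two settings, outside the rule's 0.9 kcal/mol; the ranking that can be given at B3LYP/def2-SVP, with the 2-furyl member lower, is too close to call at B3LYP-D3(BJ)/def2-SVP.

How often such an estimate holds was counted on some computed cases of the class; for further cases it may hold less often.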